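In `Br[C:5]#[N+:1][O-:8].COC(=O)[C:6](C(F)(F)F)=[O:7]>>COC(=O)[C@:6]1(C(F)(F)F)[O:8][N:1]=[C:5](Br)[O:7]1`, a bromine atom sits on C5 of the one partner, and a trifluoromethyl group and a methyl ester group sit on C6 of the other. As drawn, from left to right, this step is a 1,3-dipolar cycloaddition of a nitrile oxide to a carbonyl group. The nitrile oxide `[O-:8][N+:1]#[C:5]Br` is an unbranched chain of bromine, C5, N1 and O8: C5 is triple-bonded to N1, N1 carries a formal positive charge, and O8, singly bonded to N1, carries a formal negative charge. The bromine atom is the one substituent on this three-atom unit, and it stands on the carbon end. The keto ester `COC(=O)[C:6](=[O:7])C(F)(F)F` offers the carbonyl group of C6 and O7. C6 carries no hydrogen, and O7 is bonded to C6 alone. The ester group is attached to C6 through its own carbonyl carbon, and none of its bonds stands among those that change. Two bonds form: C5-O7 joins the bromine-bearing carbon to the ketone oxygen, and O8-C6 joins the oxygen end of the nitrile oxide to the ketone carbon. C5-N1 drops to a double bond, and O7-C6 drops to a single bond. Between the two sides lies a saddle point at which the reacting atoms C5, N1, O8, C6 and O7 form a ring of five atoms, with the ester's carbonyl group s-cis to the reacting O7-C6 double bond. The product `COC(=O)[C@:6]1(C(F)(F)F)[O:8][N:1]=[C:5](Br)[O:7]1` is new by its five-membered ring, closed through both new bonds and free of formal charges. In it C5 bears the bromine atom, and C6 bears the trifluoromethyl group, the ester group and the two ring oxygens, drawn as one of two mirror forms. Barriers from the separated molecules, in electronic energy, in the gas phase, on geometries optimised at B3LYP-D3(BJ)/def2-SVP. +2.2 kcal/mol: by so much this step's barrier moves from B3LYP-D3(BJ)/def2-SVP, 2.5 kcal/mol, to ωB97M-V/def2-TZVP, 4.7 kcal/mol. Eight of ten of the 42 steps of its class computed alike show a move between +1.5 kcal/mol and +2.7 kcal/mol, with a median of +2.0 kcal/mol: this step lies inside that span. In eight of ten or more of these steps the class's median, added to the barrier at B3LYP-D3(BJ)/def2-SVP, gave the barrier at ωB97M-V/def2-TZVP to within 0.7 kcal/mol: on a next step of the class computed alike allow for that much. For this step the sum is 4.5 kcal/mol and the barrier at ωB97M-V/def2-TZVP 4.7 kcal/mol: 0.2 kcal/mol apart, within the allowance; taken as it is, the barrier at B3LYP-D3(BJ)/def2-SVP misses that at ωB97M-V/def2-TZVP by 2.2 kcal/mol; this step is one of the 42 steps counted.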